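Faced with the structures `C1([C@H](C)[C@H]2N(C([C@@H]2[C@H](O)C)=O)C=1C(=O)O)S[C@H]1C[C@H]([N:3](C1)CCC[CH2:4][Br:8])CSc1nnnn1-c1ccccc1>>C1[CH2:4][N+:3]2(CC1)[C@H](CSc1nnnn1-c1ccccc1)C[C@@H](C2)SC1=C(N2C([C@@H]([C@H]2[C@H]1C)[C@H](O)C)=O)C(O)=O.[Br-:8]`, the forecaster thought of charge before anything else: a neutral reactant would here give a separated cation and anion. The reaction is a cyclisation in which an amine drives out bromide from its own chain. The reactant has a four-carbon chain on the ring nitrogen N3; its terminal carbon C4 bears Br8. The product is a cation with a new five-membered ring. N3 carries the positive formal charge there, as N3-C4 forms and C4-Br8 breaks.

The forecaster reasoned that nothing around the molecule would support the developing charges, and it judged this the main source of the barrier. The forecaster judged the amine nitrogen a fairly good nucleophile. Bromide should be a good leaving group, and the methylene at C4 should be easy to reach. The forecaster expected the tether to bend the approach away from a straight line at some cost in energy, while the chain should hold the nitrogen lone pair close to C4. The forecaster inferred its figure for the barrier from this balance. The forecaster reasoned that a poorly supported ion pair should give a late, strongly polarised transition state. It expected C4-Br8 to be strongly stretched there and N3-C4 to be fairly short, though longer than in the product.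

OrbMol v2 (a neural network potential) yielded both geometries and energies. The scale is gas-phase electronic energy, from the starting minimum, save where noted. For the step as drawn, the calculation gives a 28.6 kcal/mol barrier. The blind guess of 23.5 kcal/mol for the barrier came out 5.1 kcal/mol too low. The energy balance of the step comes out as a 4.8 kcal/mol reaction energy, from the first minimum to the last, with the products together as an ion pair. The path was traced from one initial conformer.

How far have the two bonds changed at the transition state? The Wiberg bond orders come from GFN2-xTB. The computed structure carries a bond order of 0.37 for N3-C4 at the transition state beside a bond order of 0.51 for C4-Br8. The breaking bond appears with C4-Br8 of length 1.95 Å at the path's start and then C4-Br8 at 2.55 Å at the saddle point. The guess of 2.60 Å for C4-Br8 came out 0.05 Å too long. The forming bond shows N3-C4 at 1.52 Å in the path's last minimum, set against N3-C4 at 1.97 Å at the transition state. The forecast of 2.05 Å for N3-C4 ended up 0.08 Å too long. The potential was built to copy ωB97M-V in def2-TZVPD. The reaction energy is uphill only because nothing solvates the ions in the gas phase: in a polar solvent such a ring closure runs downhill, to the ammonium salt.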